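`O=C1C[O:5][C@@H:9]2[C@H]1[CH2:4]2`

Let us draw the ring of three atoms in which everything happens: C9, C4 and H9. In the reactant `O=C1C[O:5][C@@H:9]2[C@H]1[CH2:4]2` the carbon C9 carries H9, and C9 is joined to the methylene carbon C4 as one edge of the cyclopropane that is fused onto the five-membered ring holding O5 and the ketone. In the product `O=C1C[O+:5]=[C-:9][C@H]1[CH3:4]` the small ring is gone. The whole change, with labels, is `O=C1C[O:5][C@@H:9]2[C@H]1[CH2:4]2>>O=C1C[O+:5]=[C-:9][C@H]1[CH3:4]`.

We read the bonds off the drawing. C9-H9 breaks. C9-C4 breaks, and with it the cyclopropane opens. C4-H9 forms, which turns the methylene carbon into a methyl group. As for C9, it ends with two neighbours, O5 and the ring carbon that now bears the methyl group; the product is drawn with a negative formal charge on C9 and a positive one on O5, and O5-C9 rises to a double bond.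

So the hydrogen moves from one carbon to its neighbour while the link between these two carbons is given up. What is open? How high is the climb? Where on the path does the transition state lie? And where do the three atoms stand on each side of it?

We fix our conventions and then walk. For the energies, energies are given in electronic energy at B3LYP-D3(BJ)/def2-SVP in the gas phase, unless something else is named, and a barrier is counted from the minimum at the reactant end of the path. For the bonds, the bond orders are of Wiberg's kind, in the IAO basis.

We start on the reactant side and look at the hydrogen between its two carbons, and at the edge of the cyclopropane beneath it. The calculation finds that at 25% of the stretch of the path in which the bonds change the electronic energy at B3LYP-D3(BJ)/def2-SVP in the gas phase is 52.3 kcal/mol above the minimum at the reactant end of the path, with C4-H9 at 1.68 Å (bond order 0.11), C9-H9 at 1.14 Å (0.81), C9-C4 at 1.90 Å (0.73).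

Next we ask for the top of the path. In the calculation the transition state comes at 39% of the stretch of the path in which the bonds change. What do the bond changes say about its place? Judged by how far the bond changes have come, the transition state is central. Is there any pause on the way? The calculation finds that along the path the bonds change in one stage.

How high is that top? For this path the calculation gives a barrier of 59.7 kcal/mol in electronic energy above the minimum at the reactant end of the path at B3LYP-D3(BJ)/def2-SVP in the gas phase. On the same geometries it gives a barrier of 59.5 kcal/mol in electronic energy above the minimum at the reactant end of the path at ωB97M-V/def2-TZVP//B3LYP-D3(BJ)/def2-SVP in the gas phase.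

Now we go over to the product end. There we look at the methyl group on C4, at the distance from H9 back to C9, and at the gap where the cyclopropane edge used to be. The calculation finds that at 96% of the stretch of the path in which the bonds change the electronic energy at B3LYP-D3(BJ)/def2-SVP in the gas phase is 41.2 kcal/mol above the minimum at the reactant end of the path, with C4-H9 at 1.11 Å (bond order 0.92), C9-H9 at 2.11 Å (0.04), C9-C4 at 2.25 Å (0.09).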